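`CC[C:6]#[N+:4][CH2-:8].CN(C)C(=O)C[C:3]#[CH:1]`

What does putting an ethyl group on C6, in place of the hydrogen, do to this ring closure?

Start with what stays the same. The alkyne is common to both reactions, `CN(C)C(=O)C[C:3]#[CH:1]`: its end carbon C1 carries a hydrogen, and C3 carries the chain that ends in the dimethylamide group. The other partner in both is a three-atom chain, in which C6 is triple-bonded to N4, N4 bears a formal plus charge, and N4 is joined to a methylene end, C8, with a formal minus charge. For the ethyl member the reaction is drawn as `CC[C:6]#[N+:4][CH2-:8].CN(C)C(=O)C[C:3]#[CH:1]>>CC[C:6]1=[N:4][CH2:8][C:3](CC(=O)N(C)C)=[CH:1]1`, and for the hydrogen member as `[CH:6]#[N+:4][CH2-:8].CN(C)C(=O)C[C:3]#[CH:1]>>CN(C)C(=O)C[C:3]1=[CH:1][CH:6]=[N:4][CH2:8]1`. The same two bonds form in both, C6-C1 and C8-C3. Each drawn product holds a five-membered ring.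

Now the one thing that differs. C6 bears a hydrogen in the one partner, `[CH:6]#[N+:4][CH2-:8]`, and an ethyl group in the other, `CC[C:6]#[N+:4][CH2-:8]`. That group stands directly on a reacting atom: C6 gains a bond in this step. C8 lies across N4 from C6, and the second new bond forms there. Two questions are open. What happens to the barrier? And at the transition state, what happens at C6, and what happens at the other end of the chain?

Take the barrier. Here the level is ωB97M-V/def2-TZVP//B3LYP-D3(BJ)/def2-SVP in the gas phase, energies are told in electronic energy and a barrier is measured from the separated molecules, save where something else is named. In the calculation, from the hydrogen member to the ethyl member the barrier in electronic energy above the separated molecules at ωB97M-V/def2-TZVP//B3LYP-D3(BJ)/def2-SVP in the gas phase goes down by 1.2 kcal/mol, from 7.7 kcal/mol to 6.5 kcal/mol.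

Next come the transition states, and a word on terms: by bond order is meant the Wiberg bond order in the IAO basis, at B3LYP-D3(BJ)/def2-SVP. Where do the two saddle points stand on the path? The transition state is early in both members.

The group stands on C6. The bond to ask about is therefore C6-C1, along with how far each new bond has come. Across the pair, the two members are about the same in the C6-C1 distance, the share of its change in bond order that C6-C1 has made and the share of its change in bond order that C8-C3 has made, all at the transition state.

Now turn to the far end of the chain and the distance there. The optimised structures give this comparison for the bond from C8 to C3: C8-C3 at the transition state of the hydrogen member, 2.46 Å, is shorter than that bond at the transition state of the ethyl member, 2.53 Å.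

Within each member, which of the two new bonds has come further? At the transition state of the hydrogen member, C6-C1 and C8-C3 are about equally far along, and C6-C1 and C8-C3 are about equally far along at the transition state of the ethyl member. And how do the two distances compare inside each structure? C6-C1 at the transition state of the hydrogen member, 2.42 Å, is shorter than C8-C3, 2.46 Å. For the other partner, C6-C1 at the transition state of the ethyl member, 2.44 Å, is shorter than C8-C3, 2.53 Å.

Where does the step end? The calculation finds that the reaction energy in electronic energy between the separate, relaxed molecules of the two sides at ωB97M-V/def2-TZVP//B3LYP-D3(BJ)/def2-SVP in the gas phase for the hydrogen member, -96.1 kcal/mol, is higher than that for the ethyl member, -97.7 kcal/mol.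

One further comparison of the pair stays to be seen: the barrier in electronic energy above the separated molecules at B3LYP-D3(BJ)/def2-SVP in the gas phase for the ethyl member, 3.5 kcal/mol, is lower than that for the hydrogen member, 4.7 kcal/mol.

And the C8-C3 distance at the transition state, does it go with the barrier in this pair?

In this pair the lower barrier in electronic energy above the separated molecules at ωB97M-V/def2-TZVP//B3LYP-D3(BJ)/def2-SVP in the gas phase goes with the longer C8-C3 distance at the transition state.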